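In `COC(=O)O[C:5](=[CH2:2])[CH-:7][N+:8](C)=[CH2:4]>>COC(=O)O[C:5]1=[CH:7][N:8](C)[CH2:4][CH2:2]1`, which bonds have to be made and broken, starting from C4-C2, and how high is the barrier?

The step drawn here, read from left to right, is a 1,5-electrocyclisation of a C-vinyl azomethine ylide.

Start with the one new bond: C4-C2 forms, and it joins two carbons that are both methylene ends in the reactant. No bond breaks outright. Three bonds change their order as drawn: N8-C4 drops to a single bond, C5-C2 drops to a single bond, and C7-C5 rises to a double bond.

Now read the reactant as an open chain of five atoms, C2, C5, C7, N8 and C4. C2 is a methylene carbon, doubly bonded to C5. C5 bears an oxygen substituent, and that oxygen belongs to a methyl carbonate group. C7 bears one hydrogen and the formal negative charge. N8 bears a methyl group and the formal positive charge, and it is doubly bonded to C4, the other methylene carbon. The two formal charges stand on neighbouring atoms, and the molecule as a whole is neutral.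

The product has a five-membered ring, closed by the new C4-C2 bond and made up of C5, C7, N8, C4 and C2. The new double bond C7-C5 lies inside this ring and carries the carbonate oxygen at C5 and one hydrogen at C7. The formal charges are gone, and N8 is now a neutral nitrogen with three single bonds.

Barriers from the reactant at its lowest located minimum, in electronic energy, in the gas phase, on geometries optimised at B3LYP-D3(BJ)/def2-SVP. At B3LYP/def2-SVP this step's barrier is 10.5 kcal/mol, at B3LYP-D3(BJ)/def2-SVP 10.7 kcal/mol: a move by +0.2 kcal/mol. The 93 steps of its class computed alike show -0.5 kcal/mol in the median for that change, eight of ten between -1.0 kcal/mol and +0.1 kcal/mol: this step lies over the upper end of that span. Between B3LYP/def2-SVP and B3LYP-D3(BJ)/def2-SVP the class's median move is small, -0.5 kcal/mol: on a next step of this class computed alike it is the allowance that counts: 0.6 kcal/mol around the barrier at B3LYP/def2-SVP with the median added, as in eight of ten or more of these steps. This step's own sum, 10.0 kcal/mol, misses its barrier at B3LYP-D3(BJ)/def2-SVP by 0.7 kcal/mol: more than the allowance; with nothing added the two barriers lie 0.2 kcal/mol apart; this step is itself among the 93 steps counted.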